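`CO[C:8](C)=[C:1]=O.FC(F)[CH:5]=[O:3]>>CO[C@@:8]1(C)[C:1](=O)[O:3][C@H:5]1C(F)F`

`C[C:8](F)=[C:1]=O.FC(F)[CH:5]=[O:3]>>C[C@:8]1(F)[C:1](=O)[O:3][C@H:5]1C(F)F`

Each of the two reactions drawn here, read from left to right, is a [2+2] cycloaddition of a ketene with a carbonyl compound to a beta-lactone.

What stays the same in both reactions is the aldehyde, difluoroacetaldehyde, whose carbonyl carbon C5 carries one hydrogen and a difluoromethyl group and is double-bonded to O3. The ketene frame stays as well: C8 is double-bonded to C1, C1 is double-bonded to its oxygen, and C8 carries a methyl group. In the methoxy member and the fluoro member alike, C8-C5 forms and C1-O3 forms. C8-C1 drops to a single bond, and C5-O3 drops to a single bond. No atom leaves either molecule: each product holds every atom of its two reactants. The one group that is changed is the second substituent on C8, a methoxy group joined through its oxygen in the methoxy member and a fluorine atom in the fluoro member. That group sits directly on a reacting atom, C8, an end of the new C8-C5 bond. Each product is a beta-lactone, a four-membered ring with one ring oxygen. In it, C1 retains its carbonyl oxygen outside the ring, C5 retains its hydrogen and difluoromethyl group, and C8 bears the methyl group beside the methoxy group or the fluorine atom.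

No structure is optimised anew for either level: the geometries are those of B3LYP-D3(BJ)/def2-SVP; no lower barrier is named where the two lie within 1.0 kcal/mol; a barrier means, for both members, the height above the separated molecules; every barrier below is an electronic energy in the gas phase. The methoxy member comes to a barrier of 21.5 kcal/mol at B3LYP/def2-SVP, the fluoro member to one of 19.1 kcal/mol; the gap is 2.4 kcal/mol, and the lower barrier is the fluoro member's. At B3LYP-D3(BJ)/def2-SVP one finds a barrier of 14.8 kcal/mol for the methoxy member and of 14.6 kcal/mol for the fluoro member, a gap of 0.2 kcal/mol: too close to call. The change from B3LYP/def2-SVP to B3LYP-D3(BJ)/def2-SVP moves the methoxy member's barrier by -6.7 kcal/mol and the fluoro member's by -4.5 kcal/mol; the gap between the two, counted as the fluoro member's barrier less the methoxy member's, changes from -2.4 kcal/mol to -0.2 kcal/mol, by 2.2 kcal/mol. Taking the counted pairs of the class together, 461 pairs of 357 reactions, a single barrier moves by a median of 5.6 kcal/mol, the gap of a pair by a median of 0.7 kcal/mol, signs left aside; eight of ten gaps stay within 1.4 kcal/mol; the order that is called at B3LYP/def2-SVP, in 356 pairs, stands at B3LYP-D3(BJ)/def2-SVP in 318, is turned round in 1 and is too close to call in 37; this pair is one of those counted. Where a further pair of the class comes in, the gap at B3LYP/def2-SVP stands for the gap at B3LYP-D3(BJ)/def2-SVP, give or take 1.4 kcal/mol in eight cases of ten; a barrier by itself moves by 5.6 kcal/mol in the median, at least twice as far as a gap (0.7 kcal/mol); what is counted is what the change of level does to a pair's gap, not the error of either level. With 2.2 kcal/mol, the move of this pair's gap lies beyond the allowance of 1.4 kcal/mol; the fluoro member has the lower barrier at B3LYP/def2-SVP; at B3LYP-D3(BJ)/def2-SVP the two are too close to call.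

How often such an estimate holds was counted on some computed cases of the class; for further cases it may hold less often.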